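Three bonds are made or broken in `CC(=O)N1[CH2:7][CH:9]=[C:3]([Si](C)(C)C)[CH2:5]1>>CC(=O)n1[cH:7][cH:9][c:3]([Si](C)(C)C)[cH:5]1.[H][H]`: H7-H5 forms, H7-C7 breaks and C5-H5 breaks. As drawn, from left to right, this step is a loss of dihydrogen from a five-membered ring (a 1,4-elimination across the ring). H7 is bonded to C7 and H5 is bonded to C5, and C7 and C5 are the two ring carbons joined to the ring nitrogen. The acetyl group on that nitrogen and the trimethylsilyl group on C3 are drawn alike on both sides. Within the ring, C7-C9 gains double-bond character, C3-C5 gains double-bond character and C9-C3 drops to a single bond.

The saddle point and the minima on both sides were optimised at B3LYP-D3(BJ)/def2-SVP, and each further level in this discussion is a single point on those geometries. What does each further level do to the barrier of this step? How high is the barrier at each level? And how far apart do the two sides of the reaction lie at each?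

Throughout, energies are given in electronic energy at B3LYP-D3(BJ)/def2-SVP in the gas phase, unless something else is named, and a barrier is counted from the reactant at its lowest located minimum. The shifts come first. For the first of the single points, from B3LYP-D3(BJ)/def2-SVP to M06-2X/6-311+G(d,p)//B3LYP-D3(BJ)/def2-SVP the barrier, counted from the reactant at its lowest located minimum, rises by 4.2 kcal/mol; both barriers are in electronic energy in the gas phase. The second single point shares its functional with the first and carries another basis set, and here from B3LYP-D3(BJ)/def2-SVP to M06-2X/def2-TZVP//B3LYP-D3(BJ)/def2-SVP the barrier, counted from the reactant at its lowest located minimum, rises by 4.0 kcal/mol; both barriers are in electronic energy in the gas phase. A further functional enters with the third single point, where from B3LYP-D3(BJ)/def2-SVP to PBE0-D3(BJ)/def2-TZVP//B3LYP-D3(BJ)/def2-SVP the barrier, counted from the reactant at its lowest located minimum, moves by 0.3 kcal/mol, which counts as about the same; both barriers are in electronic energy in the gas phase. For the fourth, from B3LYP-D3(BJ)/def2-SVP to ωB97X-D/6-311+G(d,p)//B3LYP-D3(BJ)/def2-SVP the barrier, counted from the reactant at its lowest located minimum, rises by 5.0 kcal/mol; both barriers are in electronic energy in the gas phase. The fifth pairs the functional of the fourth with the other basis set, and from B3LYP-D3(BJ)/def2-SVP to ωB97X-D/def2-TZVP//B3LYP-D3(BJ)/def2-SVP the barrier, counted from the reactant at its lowest located minimum, rises by 4.5 kcal/mol; both barriers are in electronic energy in the gas phase.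

Now the barriers themselves, in the same order of levels, with the geometry's own level at the head. One set of structures, the saddle point and the minima on both sides as optimised at B3LYP-D3(BJ)/def2-SVP, gives a barrier in electronic energy above the reactant at its lowest located minimum in the gas phase of 57.1 kcal/mol at B3LYP-D3(BJ)/def2-SVP, 61.3 kcal/mol at M06-2X/6-311+G(d,p), 61.1 kcal/mol at M06-2X/def2-TZVP, 56.8 kcal/mol at PBE0-D3(BJ)/def2-TZVP, 62.1 kcal/mol at ωB97X-D/6-311+G(d,p) and 61.6 kcal/mol at ωB97X-D/def2-TZVP.

The two sides of the reaction remain, again level by level. At the geometry's own level the step carries a 15.1 kcal/mol reaction energy in electronic energy between the separate, relaxed molecules of the two sides at B3LYP-D3(BJ)/def2-SVP in the gas phase. The first single point yields a 15.7 kcal/mol reaction energy in electronic energy between the separate, relaxed molecules of the two sides at M06-2X/6-311+G(d,p)//B3LYP-D3(BJ)/def2-SVP in the gas phase. The second comes out with a 14.4 kcal/mol reaction energy in electronic energy between the separate, relaxed molecules of the two sides at M06-2X/def2-TZVP//B3LYP-D3(BJ)/def2-SVP in the gas phase. The third single point assigns the step a 17.4 kcal/mol reaction energy in electronic energy between the separate, relaxed molecules of the two sides at PBE0-D3(BJ)/def2-TZVP//B3LYP-D3(BJ)/def2-SVP in the gas phase. The fourth brings an 18.7 kcal/mol reaction energy in electronic energy between the separate, relaxed molecules of the two sides at ωB97X-D/6-311+G(d,p)//B3LYP-D3(BJ)/def2-SVP in the gas phase. The fifth single point closes the series with a 17.3 kcal/mol reaction energy in electronic energy between the separate, relaxed molecules of the two sides at ωB97X-D/def2-TZVP//B3LYP-D3(BJ)/def2-SVP in the gas phase.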